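Start with what the forecaster had in front of it. The forecaster could see the structures, the bonds that change, the level and the medium, and it could see no number of the calculation. You now get the same view, the step as drawn: `C[C@H]1[C@H]([N+](=O)[O-])[C@H:5]2[N:8]=[N:2][C@@H:6]1[CH:9]=[N:3]2>>C[C@H]1[C@H]([N+](=O)[O-])[CH:5]=[N:3][CH:9]=[CH:6]1.[N:2]#[N:8]`.

The step drawn here, read from left to right, is a retro-Diels-Alder loss of dinitrogen from the bridged adduct of an azine and an alkene or allene.

Read the left side with me. What holds this molecule together? C5 and C6 are the bridgeheads, and three bridges join them. One bridge is the nitrogen pair N8 and N2, joined by a double bond. Another is N3 and C9, also joined by a double bond. The third holds the two saturated carbons: the one next to C5 carries the nitro group, and the one next to C6 carries the methyl group. What has to go? C6-N2 and N8-C5 break, and the nitrogen pair leaves as `N#N`. In the ring left behind, C5-N3 rises to a double bond, C6-C9 rises to a double bond and N3-C9 drops to a single bond, and that ring is `C[C@@H]1C=CN=C[C@H]1[N+](=O)[O-]`. One molecule goes in, and two come out.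

What could you reason from that alone? The forecaster reasoned that the new triple bond between N2 and N8 and the conjugation gained in the ring would drive the step. It expected an easy fragmentation because the departing fragment would be tiny and stable and the bridgehead carbons would be poised to flatten. The forecaster judged the nitro and methyl groups to be spectators that would shift the barrier only slightly. The forecaster guessed a figure for the barrier and a length for each of the two breaking bonds. The forecaster reasoned that a step so strongly downhill should reach its transition state early. Both breaking bonds should then be stretched at that point and should still be short of severed.

Now you can turn to the energies. What follows is free energy (low modes after Grimme, 1 M) at ωB97M-V/def2-TZVP on geometries from B3LYP-D3(BJ)/def2-SVP in the gas phase, with each barrier counted from the reactant at its lowest located minimum, wherever nothing else is named. How high is the climb? One set of structures, the saddle point and the minima on both sides as optimised at B3LYP-D3(BJ)/def2-SVP, gives a barrier in free energy (low modes after Grimme, 1 M) above the reactant at its lowest located minimum in the gas phase of 5.1 kcal/mol at B3LYP-D3(BJ)/def2-SVP, 4.9 kcal/mol at B3LYP-D3(BJ)/6-31G(d), 3.7 kcal/mol at B3LYP-D3(BJ)/def2-TZVP, 8.9 kcal/mol at PBE0-D3(BJ)/def2-SVP and 8.7 kcal/mol at ωB97M-V/def2-TZVP. The blind forecast of 27.0 kcal/mol for the barrier in free energy (low modes after Grimme, 1 M) above the reactant at its lowest located minimum at ωB97M-V/def2-TZVP//B3LYP-D3(BJ)/def2-SVP in the gas phase came out 18.3 kcal/mol too high.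

And where does the path end? The far side comes with a reaction energy of -48.0 kcal/mol at ωB97M-V/def2-TZVP//B3LYP-D3(BJ)/def2-SVP in the gas phase, in free energy (low modes after Grimme, 1 M), between the separate, relaxed molecules of the two sides.

Next, look at the top of the climb. The structure there has a single imaginary frequency of 499i cm-1. What has happened to the bonds that break? Take C6-N2: the path opens with a C6-N2 distance of 1.51 Å at the reactant end of the path and passes through a C6-N2 distance of 1.84 Å at the transition state. The forecast of 2.05 Å for C6-N2 came out 0.21 Å too long. The other breaking bond opens with an N8-C5 distance of 1.51 Å at the reactant end of the path and passes through an N8-C5 distance of 1.82 Å at the transition state. The forecast of 2.20 Å for N8-C5 came out 0.38 Å too long. Within the imaginary mode, the two bonds share the motion: of the stretching of the two breaking bonds in the imaginary mode, C6-N2 makes up 55%, and of the stretching of the two breaking bonds in the imaginary mode, N8-C5 makes up 45%.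

Lengths tell you part of the story, so what about the electrons? The bond orders are of Wiberg's kind, in the IAO basis and the charges are IAO charges, at B3LYP-D3(BJ)/def2-SVP. The two bonds on their way out carry a bond order of 0.57 for C6-N2 at the transition state and a bond order of 0.57 for N8-C5. The nitrogen pair has a bond order of 2.34 for N2-N8. The ring carries a bond order of 1.24 for C6-C9, a bond order of 1.28 for C5-N3 and a bond order of 1.58 for N3-C9.

Do the charges on the atoms of C6-N2 move? Carbon C6 has -0.09 e on C6 at the reactant end of the path and -0.10 e on C6 at the transition state. Nitrogen N2 has -0.09 e on N2 at the reactant end of the path and -0.06 e on N2 at the transition state.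

How does the path run as a whole? Along the path the bonds change in one stage, and along the path C6-N2 and N8-C5 change together. So how far has each bond come at the top? C6-N2 has covered 39% of the way to its product bond order at the transition state, and N8-C5 has covered 38% of the way to its product bond order. C6-N2 and N8-C5 are about equally far along at the transition state. On average the two breaking bonds stand at 38% of their change in bond order at the transition state. The blind forecast that the transition state would be early holds: this is an early transition state.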